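`[CH3:1][OH:9].FC(F)[C:5](c1cccc(C(F)(F)F)c1)=[O:7]>>[CH2:1]=[O:9].FC(F)[C@H:5](c1cccc(C(F)(F)F)c1)[OH:7]`

`[CH3:1][OH:9].FC(F)[C:5](c1ccccn1)=[O:7]>>[CH2:1]=[O:9].FC(F)[C@@H:5](c1ccccn1)[OH:7]`

One class holds both reactions shown: taken from left to right as drawn, either one is an uncatalysed transfer of two hydrogens from an alcohol to a carbonyl group.

Shared by both: the left-hand side pairs methanol, where C1 is bonded to O9, with a ketone whose carbonyl carbon C5 is double-bonded to O7 and carries a difluoromethyl group; the right-hand side pairs formaldehyde with a secondary alcohol. The bond changes are identical for the 3-(trifluoromethyl)phenyl member and the 2-pyridyl member. The right-hand side has two new bonds: H1-C5 forms and H9-O7 forms. Two bonds of the left-hand side are gone: H1-C1 breaks and O9-H9 breaks. In the drawing, C1-O9 rises to a double bond and C5-O7 drops to a single bond. C5 carries three substituents on the left and four different ones on the right.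

The one thing swapped is the ring on C5. The 3-(trifluoromethyl)phenyl member has a benzene ring there, with a trifluoromethyl group on the ring carbon two bonds from the ring carbon attached to C5. The 2-pyridyl member has a pyridine ring there, attached through the ring carbon next to the ring nitrogen. That nitrogen is two bonds from C5. On both sides of each reaction the ring is bonded directly to C5, one of the atoms whose bonds change.

What is compared throughout is the electronic reaction energy at B3LYP-D3(BJ)/def2-SVP; a difference of 1.0 kcal/mol or less is too close to call; above that, the lower reaction energy is the more negative or less positive one; in the solvent model no structure is relaxed again: reactants and products stand as optimised in the gas phase; one definition serves both members: right-hand side less left-hand side, taken between the separate, relaxed molecules of the two sides.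

In the gas phase the reaction energy of the 3-(trifluoromethyl)phenyl member is 3.1 kcal/mol and that of the 2-pyridyl member -1.5 kcal/mol: the 2-pyridyl member is lower in reaction energy by 4.6 kcal/mol.

For the reaction energy in a conductor-like polarizable continuum model of acetonitrile the calculation returns 2.7 kcal/mol for the 3-(trifluoromethyl)phenyl member and 0.2 kcal/mol for the 2-pyridyl member; the two differ by 2.5 kcal/mol, with the 2-pyridyl member the lower.

The 2-pyridyl member's reaction energy less the 3-(trifluoromethyl)phenyl member's equals the energy of an exchange on paper, in which the 2-pyridyl member's reaction runs forwards and the 3-(trifluoromethyl)phenyl member's backwards.

The shifts from the gas phase to the conductor-like model of acetonitrile are -0.4 kcal/mol (the 3-(trifluoromethyl)phenyl member) and +1.7 kcal/mol (the 2-pyridyl member); that takes the difference from -4.6 kcal/mol to -2.5 kcal/mol: a change of 2.1 kcal/mol.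

For this class the count runs over 242 pairs, which draw on 215 reactions: by size, reaction energies shift by 0.8 kcal/mol in the median and differences change by 0.5 kcal/mol; eight in ten differences change by no more than 1.1 kcal/mol; a lower member can be named in the gas phase in 153 pairs: in the conductor-like model of acetonitrile the same member is lower in 143, the other in none, and the call is too close in 10; this pair is part of that count.

If a further pair from the class is to be judged, no correction is applied: the difference in the gas phase is taken over in the conductor-like model of acetonitrile, and eight times out of ten that misses by 1.1 kcal/mol or less; of the 153 ranked pairs the ranking survives in 143; for a single reaction energy the median shift is 0.8 kcal/mol, above the difference's 0.5 kcal/mol yet under two times that; the counts compare one setting with the other and give no verdict on the continuum model.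

Carried over unchanged, this pair's difference would be off by 2.1 kcal/mol, outside the 1.1 kcal/mol allowed; the ranking is the same both times: the 2-pyridyl member lies lower in the gas phase and in the conductor-like model of acetonitrile.

How often such an estimate holds was counted on some computed cases of the class; for further cases it may hold less often.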